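How high is the barrier of the step `C[C:7]1=[C:3](c2cccc(C#N)c2)[CH2:5]O[CH2:9]1>>C[c:7]1[c:3](-c2cccc(C#N)c2)[cH:5]o[cH:9]1.[H][H]`, and how does the quoted number vary with its starting point, level and solvent?

In the ring of `C[C:7]1=[C:3](c2cccc(C#N)c2)[CH2:5]O[CH2:9]1`, C7 carries a methyl group and C3 carries a phenyl ring that bears a cyano group. C7 and C3 are joined by the drawn double bond. C5 stands next to C3 and C9 next to C7, and both of these carbons are bonded to the ring oxygen. H5 sits on C5 and H9 sits on C9. H5-C5 and C9-H9 break, and H5-H9 forms. C5-C3 and C7-C9 rise to double bonds, and C3-C7 drops to a single bond.

The step drawn here, read from left to right, is a loss of dihydrogen from a five-membered ring (a 1,4-elimination across the ring).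

The forecaster reasoned that two strong bonds, H5-C5 and C9-H9, would have to break in one motion. It expected H5-H9 to be only partly made at the saddle point, and it expected the same of the stabilisation of the emerging furan. The forecaster thought that furan would gain less from this stabilisation than a benzene ring, so it expected the saddle point to be poorly compensated. The forecaster assumed that the methyl and cyanophenyl groups would perturb the barrier only slightly. The forecaster reasoned that two bonds to hydrogen would be traded for H5-H9, a new carbon-carbon pi bond and the gain of the furan ring. It expected the reaction energy to be uphill because furan should be only weakly stabilised.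

To put numbers on this, unless something else is named, an energy here is an electronic energy at ωB97M-V/def2-TZVP on geometries from B3LYP-D3(BJ)/def2-SVP in the gas phase, and a barrier is counted from the reactant at its lowest located minimum. The calculation finds a barrier in electronic energy above the reactant at its lowest located minimum at ωB97M-V/def2-TZVP//B3LYP-D3(BJ)/def2-SVP in the gas phase that comes to 54.3 kcal/mol. The blind forecast of 54.0 kcal/mol for the barrier in electronic energy above the reactant at its lowest located minimum at ωB97M-V/def2-TZVP//B3LYP-D3(BJ)/def2-SVP in the gas phase lies 0.3 kcal/mol under the calculated value and counts as a hit.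

From where else can the count start? The same saddle point also has a barrier in electronic energy above the minimum at the reactant end of the path at ωB97M-V/def2-TZVP//B3LYP-D3(BJ)/def2-SVP in the gas phase that comes to 54.1 kcal/mol.

Now the level of theory. Keeping the structures of the saddle point and of the minima on both sides as B3LYP-D3(BJ)/def2-SVP gave them, the barrier in electronic energy above the reactant at its lowest located minimum in the gas phase is 51.3 kcal/mol at B3LYP-D3(BJ)/def2-SVP, 55.9 kcal/mol at M06-2X/6-311+G(d,p), 55.9 kcal/mol at M06-2X/def2-TZVP, 55.6 kcal/mol at ωB97X-D/def2-TZVP and 54.3 kcal/mol at ωB97M-V/def2-TZVP. In electronic energy in the gas phase, the change from B3LYP-D3(BJ)/def2-SVP to M06-2X/6-311+G(d,p)//B3LYP-D3(BJ)/def2-SVP raises the barrier, counted from the reactant at its lowest located minimum, by 4.6 kcal/mol. In electronic energy in the gas phase, the change from B3LYP-D3(BJ)/def2-SVP to M06-2X/def2-TZVP//B3LYP-D3(BJ)/def2-SVP raises the barrier, counted from the reactant at its lowest located minimum, by 4.6 kcal/mol. In electronic energy in the gas phase, the change from B3LYP-D3(BJ)/def2-SVP to ωB97X-D/def2-TZVP//B3LYP-D3(BJ)/def2-SVP raises the barrier, counted from the reactant at its lowest located minimum, by 4.3 kcal/mol.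

Solvent comes last. Going from the gas phase to a conductor-like polarizable continuum model of acetonitrile at B3LYP-D3(BJ)/def2-SVP, in electronic energy, moves the barrier, counted from the reactant at its lowest located minimum, by 0.2 kcal/mol, which counts as about the same; going from the gas phase to the SMD (solvation model based on density) continuum model of acetonitrile at B3LYP-D3(BJ)/def2-SVP, in electronic energy, moves the barrier, counted from the reactant at its lowest located minimum, by 0.3 kcal/mol, which counts as about the same. A second solvent comes next. Going from the gas phase to a conductor-like polarizable continuum model of toluene at B3LYP-D3(BJ)/def2-SVP, in electronic energy, moves the barrier, counted from the reactant at its lowest located minimum, by 0.1 kcal/mol, which counts as about the same; going from the gas phase to the SMD (solvation model based on density) continuum model of toluene at B3LYP-D3(BJ)/def2-SVP, in electronic energy, moves the barrier, counted from the reactant at its lowest located minimum, by 0.3 kcal/mol, which counts as about the same.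

The step leads to furan and dihydrogen. It ends with a reaction energy of 14.5 kcal/mol in electronic energy between the minima at the two ends of the path at ωB97M-V/def2-TZVP//B3LYP-D3(BJ)/def2-SVP in the gas phase. Beside it stands a reaction energy of 13.1 kcal/mol in electronic energy between the minima at the two ends of the path at B3LYP-D3(BJ)/def2-SVP in the gas phase. The third figure is a reaction energy of 15.7 kcal/mol in electronic energy between the separate, relaxed molecules of the two sides at ωB97M-V/def2-TZVP//B3LYP-D3(BJ)/def2-SVP in the gas phase. The blind forecast of 14.0 kcal/mol for the reaction energy in electronic energy between the separate, relaxed molecules of the two sides at ωB97M-V/def2-TZVP//B3LYP-D3(BJ)/def2-SVP in the gas phase lies 1.7 kcal/mol under the calculated value and counts as a hit.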